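`[Cl:5][C:6][Cl:8].C[SiH3:4]`

The bonds to sort out are C6-Si4, C6-H4 and Si4-H4, all in `[Cl:5][C:6][Cl:8].C[SiH3:4]>>C[SiH2:4][C@@H:6]([Cl:5])[Cl:8]`. The step drawn here, read from left to right, is an insertion of a singlet carbene into the Si-H bond of a hydrosilane. The left side has two molecules: the carbene `[Cl:5][C:6][Cl:8]` and methylsilane `C[SiH3:4]`. The right side has one molecule, `C[SiH2:4][CH:6]([Cl:5])[Cl:8]`, a methylsilane with a dichloromethyl group on silicon. C6-Si4 is a new bond and C6-H4 is a new bond, while Si4-H4 is lost. Both new bonds end at C6, and H4 is the atom that changes partner, from Si4 to C6. On the carbene side, C6 bears the two chlorines Cl5 and Cl8 and has no hydrogen; it has two bonded neighbours as drawn, and four on the product side. On the silane side, Si4 bears a methyl group and three hydrogens, and H4 is the one of those three that it gives up. Both reaction energies are differences between the separate, relaxed molecules of the two sides, product side less reactant side; the class is one in which two molecules become one; the geometries, the harmonic frequencies and the energies all come from one level, B3LYP-D3(BJ)/def2-SVP in the gas phase. For this step the calculation gives a reaction energy of -81.9 kcal/mol in electronic energy and of -76.8 kcal/mol with zero-point energy: its correction is +5.1 kcal/mol. The correction is a change in zero-point energy, the energy that every vibration keeps even at absolute zero: one molecule made from two has more vibrations than the two had together. Whatever the class, over 22,029 computed steps in which two molecules become one, the largest with 28 non-hydrogen atoms, the corrections have their median at +4.5 kcal/mol; +3.4 kcal/mol to +5.6 kcal/mol holds four in five; a step of an unknown class can go by this: add 4.5 kcal/mol to its electronic reaction energy, give or take 1.1 kcal/mol. That count is mostly of cycloadditions, though, and a whole class of any kind can lie outside its margin. Set apart as this class, 39 counted steps show a median correction of +5.0 kcal/mol, with +4.4 kcal/mol to +5.6 kcal/mol for four in five; this step's own correction lies inside that range. On a further step of the class the estimate of the reaction energy with zero-point energy is its electronic reaction energy plus 5.0 kcal/mol, give or take 0.6 kcal/mol, as far as that range reaches from the median; what the margin covers is the correction's spread, not the error of a reaction energy. The coarser rule, worked on this step, gives -77.4 kcal/mol where the calculation has -76.8 kcal/mol: 0.6 kcal/mol apart, inside the coarser rule's margin of 1.1 kcal/mol. The class's rule yields -81.9 kcal/mol plus 5.0 kcal/mol, that is -76.9 kcal/mol, and leaves 0.1 kcal/mol to the computed -76.8 kcal/mol: inside the class's margin of 0.6 kcal/mol; on this step the class's rule is the closer of the two.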